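`CC[C:7](CC#N)([CH2:1]C)[S@:5](C)=[O:4]`

Sulfur and three carbon groups surround C7 in the reactant of `CC[C:7](CC#N)([CH2:1]C)[S@:5](C)=[O:4]>>CC/[C:7](CC#N)=[CH:1]\C.C[S:5][OH:4]`: S5, an ethyl group, a cyanomethyl group and a second ethyl group, whose methylene carbon is C1. S5 is a stereocentre as drawn and bears a methyl group and O4, drawn double-bonded to it. C1 bears H1, one further hydrogen and a methyl group. The step drawn here, read from left to right, is a sulfoxide syn elimination. H1 passes from C1 to O4: H1-C1 breaks and H1-O4 forms. C7-S5 breaks as well, and S5 departs with its methyl group and O4. The alkene `C/[CH:1]=[C:7](\CC)CC#N` is one product, and in it C1-C7 rises to a double bond. C1 now bears one hydrogen and the methyl group, C7 bears the ethyl and cyanomethyl groups, and the drawing places the methyl group on C1 cis to the ethyl group on C7. The other product, `C[S:5][OH:4]`, is methanesulfenic acid, with S5 singly bonded to its methyl group and to O4, and the former H1 on O4. Barriers are told in electronic energy, at B3LYP-D3(BJ)/def2-SVP; barriers are heights above the reactant at its lowest located minimum; the geometries are those optimised in the gas phase, and a solvent model enters by single-point energies on them. From the gas phase to a conductor-like polarizable continuum model of toluene this step's barrier goes from 22.0 kcal/mol to 22.4 kcal/mol: the change of medium shifts the barrier by +0.4 kcal/mol. In the class as counted, 127 steps, a median shift of +1.1 kcal/mol is found, and a span of +0.4 kcal/mol to +1.6 kcal/mol for eight of ten; this step, itself counted, lies at the lower edge of that span. When a further step of the class is taken up, add 1.1 kcal/mol to its barrier in the gas phase to estimate the one in the conductor-like model of toluene; that estimate has a margin of 0.7 kcal/mol (so far does the span reach from its median); the margin tells how well the one medium's barrier can stand in for the other's, nothing on the continuum model's accuracy; with 0.7 kcal/mol of margin on 1.1 kcal/mol, eight cases of ten share the sign of the shift, while its size runs from +0.4 kcal/mol to +1.6 kcal/mol: which way is settled, how far is not. On the present step 22.0 kcal/mol plus 1.1 kcal/mol comes out at 23.1 kcal/mol, while the conductor-like model of toluene gives 22.4 kcal/mol, so that 0.7 kcal/mol lies between the two, inside the margin; with nothing added the gap would be 0.4 kcal/mol: on this step the rule does worse than leaving the barrier as it is. With the geometries unchanged, a better level, ωB97M-V/def2-TZVP, gives this step a gas-phase barrier of 34.1 kcal/mol.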